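I have this step, `C[Si](C)(C)[C:8](=[O:2])[CH:9]=[C:5]=[O:4].CO[C:3]#[CH:6]>>CO[c:3]1[c:5](=[O:4])[cH:9][c:8]([Si](C)(C)C)[o:2][cH:6]1`, and I want to know how far along its path the saddle point lies and whether that goes with its class: where do I start?

Start with the groups on and next to the reacting atoms, as drawn. In `C[Si](C)(C)[C:8](=[O:2])[CH:9]=[C:5]=[O:4]` a trimethylsilyl group sits directly on C8, the carbonyl carbon that carries O2. Next to C8 stands C9, which bears one hydrogen, and C9 is joined by a double bond to C5, the ketene carbon, which carries O4. Read along the chain, that gives O2, C8, C9, C5 and O4, with an oxygen at each end. The other molecule, `[CH:6]#[C:3]OC`, is a terminal alkyne. C3 bears a methoxy group through its oxygen, and C6, at the other end of the triple bond, bears a hydrogen.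

The step drawn here, read from left to right, is a [4+2] cycloaddition of an alpha-oxoketene with an alkyne to a 4H-pyran-4-one.

Now take the new bonds one at a time. O2 of the carbonyl group reaches C6, the end of the alkyne with the hydrogen, so O2-C6 forms. C5 of the ketene reaches C3, the end with the methoxy group, so C5-C3 forms. Two bonds form and none breaks outright, so every atom of both molecules ends up in the one product, `COc1coc([Si](C)(C)C)cc1=O`.

The product holds a six-membered ring made of C3, C5, C9, C8, O2 and C6. Go around that ring and compare it with the drawn reactants. O2-C8 drops to a single bond, which makes O2 the ring oxygen. C8-C9 rises to a double bond. C9-C5 drops to a single bond. C6-C3, a triple bond in the alkyne, is a double bond in the ring. O4 stays on C5 as the ring's carbonyl oxygen.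

The substituents stay where they were. The trimethylsilyl group is still on C8, which now stands next to O2. The methoxy group is still on C3, which now stands next to C5. C6 keeps its hydrogen and lies between O2 and C3, and C9 keeps its hydrogen and lies between C8 and C5.

Your question now has a precise form: at the saddle point, how far have O2-C6 and C5-C3 come between the two ends of the path?

How far a bond has come means the share that it has made of its change in Wiberg bond order between the path's two ends; energies are electronic, at B3LYP-D3(BJ)/def2-SVP, in the gas phase, counted from the complex of the two partners. This step's barrier is 22.1 kcal/mol and its reaction energy -65.2 kcal/mol. The saddle point has O2-C6 at 2.17 Å (bond order 0.22) and C5-C3 at 2.16 Å (bond order 0.28). At the saddle point the two forming bonds have come 23% of their way on the mean; its class, 244 steps computed alike, has a median of 24%, with eight of ten from 15% to 27%: this step lies inside that span. Halved at the median of their reaction energies, -58.4 kcal/mol, these steps show a median of 23% at the saddle points of the more downhill half and of 25% in the other half: in this class the bonds have come less far at the saddle points of the more downhill steps; this step is of the more downhill half. Its class beside two others computed alike, in the order of their median reaction energies; each gives that median and the median of how far the bonds have come at the saddle points: this step's class, 244 steps: -58.4 kcal/mol, 24%; a retro-Diels-Alder loss of dinitrogen from a 3,6-dihydropyridazine to a diene, 337 steps: -31.5 kcal/mol, 39%; a [2+2] cycloreversion of a beta-lactone to a ketene and a carbonyl compound, 167 steps: +25.3 kcal/mol, 62%. In 0 of every 100 steps of this step's class the bond that stands in O2-C6's place is further along at the saddle point than the one in C5-C3's, in 67 the other way round; in 33 the two are level or no call can be made; for this step no call can be made. On a next step of this step's class allow for 9 points to either side of the class's median: eight of ten or more of its steps lie within that; less far the more downhill that next step is.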